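`O=CC[N:1]([CH3:5])[CH3:7]`

Which bonds are made and broken among H5, H7, C5, C7 and N1 in `O=CC[N:1]([CH3:5])[CH3:7]>>O=CC[N+:1](=[CH2:5])[CH2-:7].[H][H]`?

The class of this step gathers steps that start from one molecule, drawn from two public data sets and recomputed alike, in each of which, as here, a hydrogen-hydrogen bond forms, two carbon-hydrogen bonds break and a carbon-nitrogen single bond becomes a double bond. The class takes in which changing bonds share an atom and leaves out all else in a structure; in size the members go up to 7 non-hydrogen atoms.

What is the reactant? It is a tertiary amine with an aldehyde group in its chain. N1 carries three carbon substituents: the methyl carbons C5 and C7, and a methylene group that links N1 to the aldehyde carbon. Each methyl carbon holds three hydrogens; H5 sits on C5 and H7 on C7.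

Which bonds change? C5-H5 breaks and C7-H7 breaks, one hydrogen leaving each methyl group, and the two hydrogens join in H5-H7, a new bond. N1-C5 rises to a double bond.

What do the products bear? One is molecular hydrogen. In the other, N1 bears a formal positive charge and three carbon neighbours, C5 is a methylene end, and C7 is a methylene end with a formal negative charge.

What shape do the reacting atoms take at the saddle point? N1, C5, H5, H7 and C7 form a ring of five atoms there.

Barriers from the minimum at the reactant end of the path, in electronic energy, in the gas phase, on geometries optimised at B3LYP-D3(BJ)/def2-SVP.

At B3LYP/def2-SVP this step's barrier is 71.0 kcal/mol, at B3LYP-D3(BJ)/def2-SVP 69.3 kcal/mol: a move by -1.7 kcal/mol. Among the 49 steps of its class computed alike the median move is -1.6 kcal/mol; between -2.1 kcal/mol and -1.2 kcal/mol lie eight of ten: this step lies inside that span. For a next step of this class computed alike, add the class's median to its barrier at B3LYP/def2-SVP and allow 0.5 kcal/mol either way for the barrier at B3LYP-D3(BJ)/def2-SVP: of the steps counted, eight of ten or more bear that out. With nothing added this step's barrier at B3LYP/def2-SVP lies 1.7 kcal/mol from the one at B3LYP-D3(BJ)/def2-SVP; the class's median brings it to 69.4 kcal/mol, which is 0.1 kcal/mol off: within the allowance. This step belongs to the 49 steps counted.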